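Take the bonds that have to be made and broken in `C[N:8]=[C:2]=[N:5]c1ccc(Cl)cc1.C[C:7](=[O:6])[OH:1]>>C/[N:8]=[C:2](/[NH:5]c1ccc(Cl)cc1)[O:6][C:7](C)=[O:1]`: N5-H1 forms, C2-O6 forms, and O1-H1 breaks. As drawn, from left to right, this step is an addition of a carboxylic acid to a carbodiimide over a ring of six, giving the O-acylisourea. Now read the drawing with me, atom by atom. On your left stands the carbodiimide: C2 is its central carbon, with a double bond to N5 on one side and a double bond to N8 on the other. N5 carries the chlorinated benzene ring, and N8 carries the methyl group. On your right stands the acid, whose C7 holds O6 by a double bond and O1 by a single bond, and O1 carries H1.

Read the product the same way. H1 has moved from O1 to N5, and O6 has become attached to C2. C2 now carries O6, N5 and N8, while N5 carries the former H1 and the ring. You can also see what the drawing demands of the neighbouring bonds: N5-C2 drops to a single bond, O6-C7 drops to a single bond, and C7-O1 rises to a double bond. The methyl group on C7 and the ring on N5 stay as they are.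

You need two conventions for everything that comes now. Keep in mind that unless something else is named, an energy here is an electronic energy at B3LYP-D3(BJ)/def2-SVP in the gas phase and a barrier is counted from the complex of the two partners. Also, the bond orders are of Wiberg's kind, in the IAO basis.

Where does the transition state lie? The transition state is reached at 46% of the stretch of the path in which the bonds change. Is that early, central or late? Early or late is judged here by the bond orders: on average the three forming and breaking bonds have come 45% of their way at the transition state (early under 40%, late over 60%), which makes it central; the place on the way, in per cent of the stretch, is a second measure. Put your eye on H1, and on C2 and O6, at this saddle point: 46% into the stretch of the path in which the bonds change, the electronic energy at B3LYP-D3(BJ)/def2-SVP in the gas phase stands at 15.5 kcal/mol above the complex of the two partners; N5-H1 is 1.22 Å long (bond order 0.49), C2-O6 is 2.02 Å long (0.28), O1-H1 is 1.26 Å long (0.38).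

How high is the barrier? The calculation gives a 15.5 kcal/mol barrier in electronic energy above the complex of the two partners at B3LYP-D3(BJ)/def2-SVP in the gas phase. Beside it stands a 17.5 kcal/mol barrier in electronic energy above the complex of the two partners at ωB97M-V/def2-TZVP//B3LYP-D3(BJ)/def2-SVP in the gas phase.

Do N5-H1 and O1-H1 change together or one after the other? Along the path N5-H1 and O1-H1 change together. And how does C2-O6 stand at the transition state? N5-H1 is further along than C2-O6 at the transition state, and at the transition state, O1-H1 is further along than C2-O6. The path has a single stage.

Now go on along the path and watch C2-O6 and O1-H1: 77% into the stretch of the path in which the bonds change, the electronic energy at B3LYP-D3(BJ)/def2-SVP in the gas phase stands at 5.8 kcal/mol above the complex of the two partners; N5-H1 is 1.03 Å long (bond order 0.75), C2-O6 is 1.63 Å long (0.71), O1-H1 is 1.59 Å long (0.13). From the point at 77% of that stretch the energy has 11.4 kcal/mol yet to fall to the minimum at the product end of the path. In the calculation, the step has a -5.6 kcal/mol reaction energy in electronic energy between the minima at the two ends of the path at B3LYP-D3(BJ)/def2-SVP in the gas phase.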